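Start with the groups on the reacting atoms, which you can read straight off the reaction as drawn: `C[c:11]1[n:10][n:6][cH:8][n:7][n:1]1.C1CC([CH:2]=[CH2:5])C1>>C[C@@:11]12[N:10]=[N:6][C@@H:8]([N:7]=[N:1]1)[C@H:2](C1CCC1)[CH2:5]2`. The step drawn here, read from left to right, is a Diels-Alder reaction of an azine with an alkene.

What sits on the azine? Its ring has six members, four nitrogens and two carbons, and the nitrogens stand in two bonded pairs, N1 with N7 and N6 with N10. The four nitrogens carry nothing beyond their ring bonds. The two carbons lie opposite each other across the ring: C11 carries a methyl group, and C8 carries a hydrogen. And the alkene? Its double bond joins C2 to C5. C2 carries a hydrogen and a cyclobutyl group, a four-membered ring of carbons that appears nowhere among the bonds that change, while C5 is a methylene end with two hydrogens.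

Which bonds form? Two: C11-C5 and C8-C2. You join the methyl-bearing carbon of the azine to the methylene end of the alkene, and the hydrogen-bearing carbon of the azine to the cyclobutyl-bearing carbon. What happens to the bonds already there? C5-C2 drops to a single bond. C11-N1, C11-N10, N7-C8 and N6-C8 each drop to a single bond, and N1-N7 and N10-N6 each rise to a double bond.

What is new in the product? A bicyclic cage: C11 and C8 are now bridgeheads, linked by three two-atom bridges, and every ring in the cage has six members. C11 now bears its methyl group and three ring bonds, and C8 bears its hydrogen and three ring bonds.

Gas phase, electronic energies, barriers from the separated molecules; the geometries come from B3LYP-D3(BJ)/def2-SVP. +0.7 kcal/mol: by so much this step's barrier moves from M06-2X/def2-TZVP, 10.8 kcal/mol, to ωB97M-V/def2-TZVP, 11.5 kcal/mol. Its class, 221 steps computed alike, has a median of +0.3 kcal/mol for that change, with eight of ten from -0.1 kcal/mol to +0.6 kcal/mol: this step lies over the upper end of that span. Between M06-2X/def2-TZVP and ωB97M-V/def2-TZVP the class's median move is small, +0.3 kcal/mol: on a next step of this class computed alike it is the allowance that counts: 0.4 kcal/mol around the barrier at M06-2X/def2-TZVP with the median added, as in eight of ten or more of these steps. On this step itself 10.8 kcal/mol with the median added gives 11.1 kcal/mol, 0.4 kcal/mol from the 11.5 kcal/mol at ωB97M-V/def2-TZVP: within that allowance.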